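`C/[CH:1]=[CH:9]/[CH:5]=[CH:8]\[C:4](C1CC1)=[C:6]=O`

Which of C6-C1, C9-C1, C5-C9, C8-C5, C4-C8 and C6-C4 have to be made or broken in `C/[CH:1]=[CH:9]/[CH:5]=[CH:8]\[C:4](C1CC1)=[C:6]=O>>C[C@@H:1]1[CH:9]=[CH:5][CH:8]=[C:4](C2CC2)[C:6]1=O`?

The step drawn here, read from left to right, is a six-electron ring closure of a dienylketene to a cyclohexa-2,4-dienone.

What stands at the reacting atoms of the open chain? C1 is the chain end: it bears the methyl group and one hydrogen, and it is doubly bonded to C9. C9 is joined to C5, and C5 is doubly bonded to C8, with C9 and C4 drawn cis across that bond. C4 bears the cyclopropyl group and is doubly bonded to C6, the ketene carbon, which carries the oxygen.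

Which bonds change as drawn? C6-C1 forms, joining the chain end to the ketene carbon. C9-C1 drops to a single bond, C5-C9 rises to a double bond, C8-C5 drops to a single bond, C4-C8 rises to a double bond, and C6-C4 drops to a single bond.

What is new in the product? C6-C1 closes a six-membered carbon ring. C1 is now a stereocentre, and C6 is a ring ketone carbon.

On geometries from B3LYP-D3(BJ)/def2-SVP throughout: electronic energies in the gas phase, with barriers from the reactant at its lowest located minimum.

The barrier of this step: 11.2 kcal/mol at B3LYP/def2-SVP; 9.1 kcal/mol at B3LYP-D3(BJ)/def2-SVP; the move, -2.1 kcal/mol.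

Its class, 115 steps computed alike, has a median of -2.0 kcal/mol for that change, with eight of ten from -3.6 kcal/mol to -1.0 kcal/mol: this step lies inside that span.

For a next step of this class computed alike, add the class's median to its barrier at B3LYP/def2-SVP and allow 1.6 kcal/mol either way for the barrier at B3LYP-D3(BJ)/def2-SVP: it held in eight of ten or more of these steps.

This step's own two misses: 2.1 kcal/mol with nothing added, 0.1 kcal/mol with the median added (9.2 kcal/mol against 9.1 kcal/mol); the second is within the allowance.

The 115 steps counted include this step.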